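`C[N@@+:2](c1cccc(Cl)c1)([CH2:9][C:3]#[CH:5])[O-:8]`

C5-O8 has to be made and C9-N2 has to be broken in this reaction: `C[N@@+:2](c1cccc(Cl)c1)([CH2:9][C:3]#[CH:5])[O-:8]>>C[N:2](c1cccc(Cl)c1)[O:8][CH:5]=[C:3]=[CH2:9]`. The step drawn here, read from left to right, is a [2,3] shift of propargylamine N-oxides to O-allenyl hydroxylamines.

What is the reactant? It is one neutral molecule with two formal charges. N2 carries the positive charge and four different substituents: a methyl group, a chlorophenyl group with the chlorine meta to N2, O8 and the methylene carbon C9. O8 is bonded to N2 alone and carries the negative charge.

What stands on the carbon chain? C9 bears two hydrogens and is joined to C3. C3 is joined by a triple bond to C5, the terminal carbon of the chain, which bears one hydrogen.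

What happens to the chain? O8 binds C5, and C9 parts from N2. C5-C3 drops from a triple to a double bond, and C3-C9 rises to a double bond.

What is new in the product, `[CH2:9]=[C:3]=[CH:5][O:8][N:2](C)c1cccc(Cl)c1`? It is an allene bound through oxygen. C5 now bears O8 and one hydrogen, C3 carries two double bonds, and C9 is a terminal methylene end. N2 has three substituents, and neither N2 nor O8 has a formal charge.

In this class one molecule passes through the saddle point; level, geometries and harmonic frequencies: B3LYP-D3(BJ)/def2-SVP; an ideal gas, 298.15 K, 1 atm; barriers count from the reactant at its lowest located minimum. The Gibbs free energy of activation is the electronic barrier plus the changes in zero-point energy and thermal enthalpy, plus the entropy term, which is minus the temperature times the change in entropy. This step's barrier: 12.5 kcal/mol in electronic energy, 10.5 kcal/mol in free energy; the correction is -2.0 kcal/mol. The entropy term alone comes to -0.4 kcal/mol: a single molecule keeps its translation and nearly all its rotation on the way to the saddle point. Counted over 36 of the class's steps, the correction has a median of -1.8 kcal/mol; the middle four fifths reach from -2.1 kcal/mol to -0.8 kcal/mol; the step told here lies inside that range. A margin of 1.0 kcal/mol around the electronic barrier less 1.8 kcal/mol took in at least four in five of these steps: keep it for a further step. Here: 12.5 kcal/mol less 1.8 kcal/mol leaves 10.7 kcal/mol, against 10.5 kcal/mol computed: 0.2 kcal/mol apart, inside the margin. B3LYP-D3(BJ)/def2-SVP puts this step's electronic barrier too low: on the same geometries ωB97M-V/def2-TZVP gives 22.4 kcal/mol.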